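Let us put on the board what the forecaster could see, and what not. It could see the reactant, `CC(C)[O:5][CH2:1][CH3:2]`, the two products, `CC(C)[O+:5]=[CH-:1]` and `[CH4:2]`, and the list of bonds that change. It saw no length, no bond order, no energy. We read the structures ourselves. C1 is the ether carbon of the ethyl group, bonded to O5, to the methyl carbon C2 and to H1. Between reactant and products, C2-C1 breaks and C1-H1 breaks, while C2-H1 forms, so methane leaves from a single carbon. What remains carries a formal negative charge on C1 and a formal positive charge on O5. The reacting atoms C1, C2 and H1 form a ring of three atoms at the transition state.

Now the reasoning from the structures alone. The forecaster reasoned that the remaining fragment is a divalent carbon steadied by a lone pair of the neighbouring oxygen. It expected the step to cost a great deal of energy, though the oxygen should soften that cost. The forecaster pictured the back reaction as the insertion of that carbon into a carbon-hydrogen bond of methane. It reasoned that the same steadying should make the insertion reluctant, so the way back would have a barrier of its own. The forward barrier was expected to be the cost of the step plus that reverse barrier. The forecaster thought that the kind of functional and the zero-point energy would take something off again. From the cost of the step, the forecaster concluded that the transition state should look like the products. It expected the bond between C1 and the methyl carbon to be heavily stretched there. It expected H1 to be largely handed over to the methyl carbon, with a bond that should be only somewhat stretched beyond that of methane. The isopropyl group was thought to count for little.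

The data set of Grambow, Pattanaik and Green reports no path followed down from this saddle point; it checked that the motion of the imaginary mode fits the bonds that change. The saddle point and the energies at B97-D3/def2-mSVP are the set's: electronic energies with zero-point energy in the gas phase, each side as the set optimised it, the molecules of a side together as one complex. Ours, at B3LYP-D3(BJ)/def2-SVP on the set's geometries, are the bond orders (Wiberg, IAO basis), the IAO charges and any energy named at that level.

We begin with the three-atom ring, bond by bond. In the reactant the optimised structure has a C2-C1 distance of 1.52 Å in the reactant. At the saddle point we find a C2-C1 distance of 2.36 Å at the transition state, and the forecast of 2.15 Å for C2-C1 was 0.21 Å too short. The next bond on the board is the new one to hydrogen. The computed geometry shows a C2-H1 distance of 1.49 Å, against a C2-H1 distance of 1.10 Å in the products' complex. The blind forecast of 1.25 Å for C2-H1 at the transition state was 0.24 Å too short. For the hydrogen between its two carbons, C2-H1 at the transition state, 1.49 Å, is longer than C1-H1, 1.20 Å. The old bond has a C1-H1 distance of 1.11 Å in the reactant.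

How far has each bond come in bond order? The Wiberg analysis gives a C2-H1 bond order of 0.29 at the transition state, a C1-H1 bond order of 0.66 and a C2-C1 bond order of 0.58. As shares of the change: C2-H1 has made 31% of its change in bond order, and C1-H1 has made 31% of its change in bond order. For the carbon-carbon bond, C2-C1 has made 44% of its change in bond order. Beside these, the bond to oxygen shows a C1-O5 bond order of 1.22. Over the ring, the three forming and breaking bonds have made 35% of their change in bond order on average. On the look of the saddle point, the blind forecast that the transition state would be late does not hold: this is an early transition state.

A word on the charges while we stand here. C1 carries a charge of -0.02 e on C1 in the reactant and a charge of -0.16 e on C1 at the transition state. C2 carries a charge of -0.38 e on C2 in the reactant and a charge of -0.51 e on C2 at the transition state.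

Now the energies. The step comes with a 56.0 kcal/mol reaction energy. For the way back, the calculation finds a reverse barrier of 15.8 kcal/mol above the products' complex. In the forward direction we write down a barrier of 71.7 kcal/mol above the reactant, and the blind forecast of 88.0 kcal/mol for the barrier was 16.3 kcal/mol too high.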